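`C[CH2:9][OH:3].C/[N:1]=[CH:8]/C1CC1`

The bonds to make are H9-C8 and H3-N1, and the bonds to break are H9-C9 and O3-H3, in `C[CH2:9][OH:3].C/[N:1]=[CH:8]/C1CC1>>C[CH:9]=[O:3].C[NH:1][CH2:8]C1CC1`. C9-O3 rises to a double bond and C8-N1 drops to a single bond. The step drawn here, read from left to right, is an uncatalysed transfer of two hydrogens from an alcohol to an imine. One saddle point can carry several numbers, each of them correct, under the name of barrier. How high is the climb from the two separated molecules? What happens to that figure when the kind of energy changes, and what happens when the same structures go to other levels?

To start from a plain reference, the level is ωB97M-V/def2-TZVP//B3LYP-D3(BJ)/def2-SVP in the gas phase, the energies are given in electronic energy and a barrier is counted from the separated molecules, unless something else is named. On that footing the calculation gives a barrier of 30.1 kcal/mol at ωB97M-V/def2-TZVP//B3LYP-D3(BJ)/def2-SVP in the gas phase, in electronic energy, above the separated molecules. Zero-point energy is the next term to bring in, and with it the step shows a barrier of 28.3 kcal/mol at ωB97M-V/def2-TZVP//B3LYP-D3(BJ)/def2-SVP in the gas phase, in electronic energy with zero-point energy, above the separated molecules. Enthalpy gives a barrier of 27.6 kcal/mol at ωB97M-V/def2-TZVP//B3LYP-D3(BJ)/def2-SVP in the gas phase, in enthalpy, above the separated molecules. The harmonic free energy comes to a barrier of 40.4 kcal/mol at ωB97M-V/def2-TZVP//B3LYP-D3(BJ)/def2-SVP in the gas phase, in free energy (harmonic, 1 atm), above the separated molecules. Handling the low modes in the other way gives a barrier of 40.9 kcal/mol at ωB97M-V/def2-TZVP//B3LYP-D3(BJ)/def2-SVP in the gas phase, in free energy (low modes after Grimme, 1 atm), above the separated molecules. The standard state of a free energy is the reference pressure or concentration at which each species is counted, and for dissolved molecules it is a fixed concentration. Moving the harmonic free energy onto the concentration scale gives a barrier of 38.5 kcal/mol at ωB97M-V/def2-TZVP//B3LYP-D3(BJ)/def2-SVP in the gas phase, in free energy (harmonic, 1 M), above the separated molecules. The low-mode version on that scale comes to a barrier of 39.0 kcal/mol at ωB97M-V/def2-TZVP//B3LYP-D3(BJ)/def2-SVP in the gas phase, in free energy (low modes after Grimme, 1 M), above the separated molecules.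

The structures stay put for the next comparison. Level after level on the same structures (the saddle point and the minima on both sides, from B3LYP-D3(BJ)/def2-SVP), the barrier in electronic energy above the separated molecules in the gas phase reads 20.0 kcal/mol at B3LYP-D3(BJ)/def2-SVP, 22.0 kcal/mol at B3LYP-D3(BJ)/6-31G(d), 29.8 kcal/mol at M06-2X/6-311+G(d,p), 27.6 kcal/mol at ωB97X-D/6-311+G(d,p) and 30.1 kcal/mol at ωB97M-V/def2-TZVP. Taking the shifts one at a time, in electronic energy in the gas phase, the change from B3LYP-D3(BJ)/def2-SVP to B3LYP-D3(BJ)/6-31G(d)//B3LYP-D3(BJ)/def2-SVP raises the barrier, counted from the separated molecules, by 2.0 kcal/mol. For the next functional, in electronic energy in the gas phase, the change from B3LYP-D3(BJ)/def2-SVP to M06-2X/6-311+G(d,p)//B3LYP-D3(BJ)/def2-SVP raises the barrier, counted from the separated molecules, by 9.8 kcal/mol. For the remaining one, in electronic energy in the gas phase, the change from B3LYP-D3(BJ)/def2-SVP to ωB97X-D/6-311+G(d,p)//B3LYP-D3(BJ)/def2-SVP raises the barrier, counted from the separated molecules, by 7.6 kcal/mol.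

Continuum solvent models come last. With the first model, the barrier, counted from the separated molecules, moves by 0.9 kcal/mol on the way from the gas phase into a conductor-like polarizable continuum model of acetonitrile, at B3LYP-D3(BJ)/def2-SVP, in electronic energy: the two values count as about the same. With the second model of that solvent, the barrier, counted from the separated molecules, moves by 0.8 kcal/mol on the way from the gas phase into the SMD (solvation model based on density) continuum model of acetonitrile, at B3LYP-D3(BJ)/def2-SVP, in electronic energy: the two values count as about the same. Turning to the other solvent, the barrier, counted from the separated molecules, moves by 0.6 kcal/mol on the way from the gas phase into a conductor-like polarizable continuum model of toluene, at B3LYP-D3(BJ)/def2-SVP, in electronic energy: the two values count as about the same. With its second model, the barrier, counted from the separated molecules, moves by 0.5 kcal/mol on the way from the gas phase into the SMD (solvation model based on density) continuum model of toluene, at B3LYP-D3(BJ)/def2-SVP, in electronic energy: the two values count as about the same.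

Where does the step lead? The step ends with a 2.2 kcal/mol reaction energy at B3LYP-D3(BJ)/def2-SVP in the gas phase, in electronic energy, between the minima at the two ends of the path. The step shows a 1.3 kcal/mol reaction energy at ωB97M-V/def2-TZVP//B3LYP-D3(BJ)/def2-SVP in the gas phase, in electronic energy, between the minima at the two ends of the path.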